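I start with what stays the same. Both reactions share one skeleton: a five-membered ring of one sulfur with two oxygens, a carbon bearing a methyl, a ring double bond and a methylene. Here is the cyclobutyl reaction as drawn: `C[C@H:8]1[CH:1]=[C:9](C2CCC2)[CH2:3][S:4]1(=O)=O>>C/[CH:8]=[CH:1]/[C:9](C1CCC1)=[CH2:3].O=[S:4]=O`. I read it atom by atom. C8-S4 breaks. C3-S4 breaks. The sulfur leaves with both oxygens as `O=S=O`. C8-C1 rises to a double bond, C9-C3 rises to a double bond, and C1-C9 drops to a single bond. The open diene stays behind.

Now the one change. One reactant carries cyclobutyl on C9: `C[C@H:8]1[CH:1]=[C:9](C2CCC2)[CH2:3][S:4]1(=O)=O`. The other carries trimethylsiloxy there: `C[C@@H:8]1[CH:1]=[C:9](O[Si](C)(C)C)[CH2:3][S:4]1(=O)=O`. C9 keeps all its neighbours. C9 is bonded to C3, and C3 is an atom that loses its bond to S4. So the change sits next to a reacting atom.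

I have two questions. What does the swap do to the barrier? What happens at each breaking bond?

Energies come in here. The setting, unless another is named: electronic energy, ωB97M-V/def2-TZVP//B3LYP-D3(BJ)/def2-SVP, the gas phase, with a barrier measured from the reactant at its lowest located minimum. In the calculation, from the trimethylsiloxy member to the cyclobutyl member the barrier in electronic energy above the reactant at its lowest located minimum at ωB97M-V/def2-TZVP//B3LYP-D3(BJ)/def2-SVP in the gas phase goes up by 5.1 kcal/mol, from 29.4 kcal/mol to 34.5 kcal/mol.

I turn to the transition states. C3 is the carbon next to C9. I take C3-S4 now. In the optimised structures, C3-S4 at the transition state of the cyclobutyl member, 2.13 Å, is longer than that bond at the transition state of the trimethylsiloxy member, 2.05 Å. I move on to the remote bond: C8-S4 at the transition state of the cyclobutyl member, 2.48 Å, is longer than that bond at the transition state of the trimethylsiloxy member, 2.43 Å.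

How do the two distances stand within each structure? For one member, C8-S4 at the transition state of the trimethylsiloxy member, 2.43 Å, is longer than C3-S4, 2.05 Å. For the other, C8-S4 at the transition state of the cyclobutyl member, 2.48 Å, is longer than C3-S4, 2.13 Å.

Next I want bond change, not distance. By bond order is meant the Wiberg bond order in the IAO basis, at B3LYP-D3(BJ)/def2-SVP. Which bond has come further in each member? The calculation settles the trimethylsiloxy case: at the transition state of the trimethylsiloxy member, C3-S4 is less advanced than C8-S4. The cyclobutyl case reads in parallel: at the transition state of the cyclobutyl member, C3-S4 is less advanced than C8-S4.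

How far have the two come on average? Computed, the mean share of their change in bond order that the two breaking bonds have made at the transition state of the trimethylsiloxy member, 47%, is smaller than that at the transition state of the cyclobutyl member, 53%. How evenly do they change? Here the synchronicity at the transition state of the trimethylsiloxy member, 0.72, is smaller than that at the transition state of the cyclobutyl member, 0.80. Where on the path do the saddle points sit? I note that the transition state is central in both members.

And where does the step end? At the far side, the reaction energy in electronic energy between the separate, relaxed molecules of the two sides at ωB97M-V/def2-TZVP//B3LYP-D3(BJ)/def2-SVP in the gas phase for the cyclobutyl member, 18.8 kcal/mol, is higher than that for the trimethylsiloxy member, 16.6 kcal/mol.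

Which way do the barrier and the C3-S4 distance go in this pair?

In this pair the lower barrier in electronic energy above the reactant at its lowest located minimum at ωB97M-V/def2-TZVP//B3LYP-D3(BJ)/def2-SVP in the gas phase goes with the shorter C3-S4 distance at the transition state.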